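What happens along the path of this reaction, and how high is its barrier?

That is a good question, and it is best taken slowly, atom by atom. Start at the reactant end of the path, with the open chain on the left of the reaction as drawn: `COC(=O)c1ccc([C:4]#[N+:9][N-:8][C:5](C)=[CH2:3])cc1>>COC(=O)c1ccc([C:4]2=[N:9][N:8]=[C:5](C)[CH2:3]2)cc1`. As drawn, from left to right, this step is a 1,5-electrocyclisation of an N-vinyl nitrile imine.

Read that left-hand structure along its chain. The benzene ring carries a methyl ester group at one para position and C4 at the other. C4 is joined by a triple bond to N9, which bears a formal positive charge. N9 is joined to N8, which bears a formal negative charge. N8 is joined to C5, and C5 carries a methyl group and a double bond to the methylene end, C3. So five atoms stand in a row: C4, N9, N8, C5 and C3.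

On the right the same five atoms make a five-membered ring, and the formal charges are gone. One bond forms, C4-C3, and it closes the ring. N8-C5 rises to a double bond. C5-C3 drops to a single bond. C4-N9 is drawn triple on the left and double on the right. The ester group and the methyl on C5 are drawn alike on both sides.

Now to the calculation. Unless something else is named, an energy here is an electronic energy at B3LYP-D3(BJ)/def2-SVP in the gas phase, and a barrier is counted from the minimum at the reactant end of the path. The bond orders are of Wiberg's kind, in the IAO basis. The path runs in one stage.

The atoms to watch along the path are C4 and C3, the two ends of the chain. 3% into the stretch of the path in which the bonds change, the electronic energy at B3LYP-D3(BJ)/def2-SVP in the gas phase stands at 13.7 kcal/mol above the minimum at the reactant end of the path; C4-C3 is 2.70 Å long (bond order 0.12).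

Where does the transition state lie? The transition state comes at 31% of the stretch of the path in which the bonds change.

How far has the bond change come there? Judged by how far the bond change has come at the transition state, 27% (under 40% early, over 60% late), the transition state is early; the per cent of the stretch says where it lies on the way, which is another measure.

How high is the barrier? The calculation gives a barrier in electronic energy above the minimum at the reactant end of the path at B3LYP-D3(BJ)/def2-SVP in the gas phase that comes to 17.8 kcal/mol. Beside it stands a barrier in electronic energy above the minimum at the reactant end of the path at ωB97M-V/def2-TZVP//B3LYP-D3(BJ)/def2-SVP in the gas phase that comes to 14.0 kcal/mol.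

At what point is C4-C3 half changed? C4-C3 is half changed at 48% of the stretch of the path in which the bonds change.

Look again at C4 and C3. 51% into the stretch of the path in which the bonds change, the electronic energy at B3LYP-D3(BJ)/def2-SVP in the gas phase stands at 13.2 kcal/mol above the minimum at the reactant end of the path; C4-C3 is 2.19 Å long (bond order 0.58).

At 51% of that stretch the path is not yet at its end: the energy there lies 53.0 kcal/mol above the minimum at the product end of the path. The step has a reaction energy of -39.8 kcal/mol in electronic energy between the minima at the two ends of the path at B3LYP-D3(BJ)/def2-SVP in the gas phase. On the same geometries the more reliable ωB97M-V/def2-TZVP gives this step a reaction energy of -51.6 kcal/mol.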